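Start with the structures as drawn: `CC(C)OC[C:9][F:6].CC[SiH3:3]>>CC[SiH2:3][C@@H:9](COC(C)C)[F:6]`. Look at C9 on the left. It carries F6 and a methylene group, and that methylene group leads through an oxygen to an isopropyl group. Now look at Si3. It carries an ethyl group, two further hydrogens and H3. Partner A is `CC(C)OC[C:9][F:6]`, which bears F6 and C9, and partner B is `CC[SiH3:3]`, which bears Si3 and H3. The step drawn here, read from left to right, is an insertion of a singlet carbene into the Si-H bond of a hydrosilane.

What has to change? Two bonds form, C9-Si3 and C9-H3, and one breaks, Si3-H3. H3 moves from Si3 over to C9, and Si3 becomes attached to C9. In the product C9 carries four groups: F6, the former H3, Si3 and the methylene carbon. That leaves you with some open questions. Which way do electrons go between the partners? How far has each bond come at the transition state? How high is the barrier, and where does the step end?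

Take the electrons. Two pairings of frontier orbitals are open to you, so compare them. Partner A has the LUMO of partner A at -2.4 eV at B3LYP-D3(BJ)/def2-SVP, and partner B has the HOMO of partner B at -8.3 eV at B3LYP-D3(BJ)/def2-SVP. Set against each other, the gap from the HOMO of partner B to the LUMO of partner A at B3LYP-D3(BJ)/def2-SVP, 5.9 eV, is smaller than the gap from the HOMO of partner A to the LUMO of partner B at B3LYP-D3(BJ)/def2-SVP, 7.3 eV. And the charge itself? One convention comes in here: charges are IAO charges and bond orders are Wiberg bond orders in the IAO basis, at B3LYP-D3(BJ)/def2-SVP. In the calculation, partner B has given up 0.04 e of charge at the transition state, and partner A has taken up 0.04 e of charge at the transition state.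

Now go to the transition state. The optimised structure has C9-Si3 at 2.51 Å and C9-H3 at 2.01 Å and Si3-H3 at 1.52 Å at the transition state. For the bond that has to break, compare Si3-H3 measuring 1.50 Å at the reactant end of the path. For the two new bonds, the finishing values are C9-Si3 measuring 1.92 Å at the product end of the path and C9-H3 measuring 1.11 Å.

How far has each bond come? C9-Si3 has made 27% of its change in bond order at the transition state; C9-H3 has made 16% of its change in bond order; Si3-H3 has made 17% of its change in bond order. Has the hydrogen left one atom sooner than it reaches the other? At the transition state, Si3-H3 and C9-H3 are about equally far along. Over the whole set, the three forming and breaking bonds have made 20% of their change in bond order on average at the transition state. Where does that place the saddle point between reactant and product? This is an early transition state.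

Now for the energies. What follows is electronic energy at ωB97X-D/def2-TZVP on geometries from B3LYP-D3(BJ)/def2-SVP in the gas phase, with each barrier counted from the complex of the two partners, wherever nothing else is named. What does it cost to bend each partner into shape? The electronic distortion energy of partner A at B3LYP-D3(BJ)/def2-SVP in the gas phase, 1.6 kcal/mol, and that of partner B, 2.4 kcal/mol, are about the same. Against that cost stands an electronic interaction energy of -6.7 kcal/mol between the two distorted partners at the transition state at B3LYP-D3(BJ)/def2-SVP in the gas phase.

How high is the climb, then? The calculation gives a barrier that comes to 2.5 kcal/mol in electronic energy above the complex of the two partners at ωB97X-D/def2-TZVP//B3LYP-D3(BJ)/def2-SVP in the gas phase. And where does the step end? The path closes with a reaction energy that comes to -79.8 kcal/mol in electronic energy between the minima at the two ends of the path at ωB97X-D/def2-TZVP//B3LYP-D3(BJ)/def2-SVP in the gas phase.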